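A substitution at a carbon bearing two methyl groups: that is the forecaster's first thought on seeing the structures. I write the two molecules down before I follow it. I note that partner A is `C[O-:7]`, which bears O7, and partner B is `C[CH:9](C)[F:6]`, which bears F6 and C9. The drawn structures give me the bookkeeping. O7 carries the negative charge at the start. C9 carries F6, one hydrogen and two methyl groups. The bond O7-C9 forms. The bond C9-F6 breaks. At the end F6 carries the negative charge.

Now I follow the forecaster. The forecaster pictured the oxygen coming in opposite the fluorine, with one bond forming while the other breaks in one motion. The forecaster reasoned that fluoride is a poor leaving group, because the carbon-fluorine bond is short and strong and the departing anion is small and hard. It reasoned that the two methyl groups on the carbon would make the backside approach costlier. The forecaster thought the polar medium would stabilise the localised charge on the starting anion more than the spread-out charge of the transition state. It reasoned that the strong, compact nucleophile would compensate only in part. The barrier was therefore expected to be high.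

Then the geometry. The forecaster argued that the carbon-fluorine bond would have to stretch considerably before the nucleophile could engage. The forming carbon-oxygen bond was expected to be still long, since the oxygen would be only partially bonded. The forecaster judged that fluoride departure would be the hard part. The forecaster concluded that the transition state would be late.

That is the forecast. I move on to the calculation, and I start with the geometry of the saddle point. I take the forming bond. The optimised structure has O7-C9 measuring 2.20 Å at the transition state. On this distance, the forecast of 2.05 Å for O7-C9 was 0.15 Å too short, which counts as a hit. I commit to that and take the breaking bond. Here I find C9-F6 measuring 1.88 Å. The forecast of 1.85 Å for C9-F6 was 0.03 Å too short, which counts as a hit. I also note an angle O7-C9-F6 of 162° at the transition state.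

How far have the two bonds come? I need a convention for that: bond orders are Wiberg bond orders in the IAO basis and charges are IAO charges, at B3LYP-D3(BJ)/ma-def2-SVP (with p functions on hydrogen). With it, O7-C9 has covered 31% of the way to its product bond order at the transition state. Next, C9-F6 has covered 52% of the way to its product bond order. I put both on one scale: on average the two forming and breaking bonds stand at 42% of their change in bond order. As to where the saddle point lies on the path, the blind forecast that the transition state would be late does not hold: this is a central transition state.

The energy remains. I fix the convention before I quote anything: the level is ωB97M-V/def2-TZVP//B3LYP-D3(BJ)/ma-def2-SVP (with p functions on hydrogen) in a conductor-like polarizable continuum model of acetonitrile and the energies are given in electronic energy, unless something else is named; a barrier is counted from the complex of the two partners; the geometries were optimised in that medium too. The climb comes out as a 21.6 kcal/mol barrier in electronic energy above the complex of the two partners at ωB97M-V/def2-TZVP//B3LYP-D3(BJ)/ma-def2-SVP (with p functions on hydrogen) in a conductor-like polarizable continuum model of acetonitrile. For that height, the blind forecast of 30.0 kcal/mol for the barrier in electronic energy above the complex of the two partners at ωB97M-V/def2-TZVP//B3LYP-D3(BJ)/ma-def2-SVP (with p functions on hydrogen) in a conductor-like polarizable continuum model of acetonitrile was 8.4 kcal/mol too high.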